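Let us start with what is drawn on the board, `CS[C:9](=[S:5])[O:8][C@@H:6](C(F)(F)F)[CH2:2]C=O`, and read the groups around the reacting atoms. C6 carries a trifluoromethyl group and the oxygen O8. O8 links C6 to C9, and C9 carries a methylthio group besides its double bond to the sulfur S5. Beside C6 stands C2, a methylene carbon that holds H2 and the carbonyl group of an aldehyde. Now we walk along the chain with a finger: S5, C9, O8, C6, C2, H2. That is six atoms in a row, with a sulfur at one end and a hydrogen at the other.

We write the E-alkene path as a reaction: `CS[C:9](=[S:5])[O:8][C@@H:6](C(F)(F)F)[CH2:2]C=O>>CS[C:9]([SH:5])=[O:8].O=C/[CH:2]=[CH:6]/C(F)(F)F`. Reading across the arrow, one bond forms, H2-S5, and two bonds break, H2-C2 and C6-O8. Around them, C2-C6 rises to a double bond, O8-C9 rises to a double bond, and C9-S5 drops to a single bond. Two molecules stand on the right of the arrow: `CS[C:9](=[O:8])[SH:5]`, which now carries the former H2 on S5, and an alkene with the trifluoromethyl group on C6 and the carbonyl group on C2.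

That alkene is where the fork lies. On one path it comes out as the E-alkene, `O=C/C=C/C(F)(F)F`; on the other as the Z-alkene, `O=C/C=C\C(F)(F)F`. Both paths start from the one reactant, and both make and break the bonds we have just listed. The drawing separates them by those names alone. What do we want to know, then? How high is the barrier on each path? Which path comes out favoured in the calculation, and by how much? And in which quantities do the two transition states part?

We take the E-alkene path up to its transition state. In the optimised structure the reacting atoms form a ring of six atoms, and the arrangement is s-trans: the non-reacting carbonyl group on C2 has its oxygen on the side of its bond to C2 away from the forming double bond C2-C6. For what we say on bonds and charges, charges are IAO charges and bond orders are Wiberg bond orders in the IAO basis, at B3LYP-D3(BJ)/def2-SVP. On that footing, at the E-alkene transition state, C6-O8 and H2-C2 are about equally far along. The Z-alkene path also has a ring of six atoms at its transition state, and it is s-trans as well. Placing both saddle points along their paths, the transition state is central in both paths.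

Now the heights. For all the energies on the board, unless the sentence names something else, read every energy as electronic energy at ωB97M-V/def2-TZVP on geometries from B3LYP-D3(BJ)/def2-SVP in the gas phase and every barrier as measured from the reactant at its lowest located minimum. Setting the two paths side by side, going from the E-alkene path to the Z-alkene path raises the barrier in electronic energy above the reactant at its lowest located minimum at ωB97M-V/def2-TZVP//B3LYP-D3(BJ)/def2-SVP in the gas phase by 2.2 kcal/mol, from 41.7 kcal/mol to 43.9 kcal/mol. The verdict of the calculation is that the E-alkene path is favoured over the Z-alkene path, of the paths computed.

We turn to the distances and charges around the ring at both saddle points. Here, the two paths are about the same in the H2-S5 distance, the H2-C2 distance, the C6-O8 distance, the charge on H2, the charge on C2, the charge on C6, the charge on O8 and the charge on S5, all at the transition state. Then we cross to the product side of the arrow, where the two alkenes stand as separate molecules: the reaction energy in electronic energy between the separate, relaxed molecules of the two sides at ωB97M-V/def2-TZVP//B3LYP-D3(BJ)/def2-SVP in the gas phase on the Z-alkene path, 12.3 kcal/mol, is higher than that on the E-alkene path, 9.2 kcal/mol. One more comparison closes the board: the barrier in electronic energy above the reactant at its lowest located minimum at B3LYP-D3(BJ)/def2-SVP in the gas phase on the Z-alkene path, 38.1 kcal/mol, is higher than that on the E-alkene path, 36.4 kcal/mol.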